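The forecaster could see the structures and the list of bonds that change, and it could see no number from the calculation. A synthetic chemist starts from the same drawing: `O=[c:3]1[o:8][n:9][c:6](-[c:4]2cccc(-c3ccc(Br)cc3)c2)[o:1]1>>O=[C:3]=[O:8].Brc1ccc(-c2ccc[c:4]([N:9]=[C:6]=[O:1])c2)cc1`. The step drawn here, read from left to right, is a loss of carbon dioxide from a dioxazolone to an isocyanate (the Lossen type).

Walk round the ring and you meet five atoms: C3, which carries the carbonyl oxygen, then O8, N9, C6 and O1, and back to C3. C6 holds the biaryl group through C4, and the outer ring of that group carries the bromine. On the right of the arrow, C3 has left with O8 as carbon dioxide. The biaryl group now stands on N9 through C4, and C6 has become the middle carbon of the isocyanate. So C4-N9 forms, and C4-C6, N9-O8 and C3-O1 break. C6-O1 rises to a double bond, and so does O8-C3.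

From that drawing the forecaster reasoned that aryl dioxazolones of this kind should come apart on moderate heating, and it expected a barrier to match. The forecaster reasoned that the aryl ring should migrate well as the nitrogen-oxygen bond loosens. The forecaster pictured C4 bridging C6 and N9 at the transition state. It expected that C4-C6 would be stretched only modestly at that point, and that the new C4-N9 bond would still be long. The forecaster judged that the bond to the leaving fragment would be far along, and that the migration would be only partly developed. It concluded that the transition state should be central overall.

Now the calculation, and the energy bill comes first. For that bill, the level is ωB97M-V/def2-TZVP//B3LYP-D3(BJ)/def2-SVP in the gas phase and the energies are given in electronic energy, unless something else is named; a barrier is counted from the reactant at its lowest located minimum. Getting this ring over the top takes a barrier in electronic energy above the reactant at its lowest located minimum at ωB97M-V/def2-TZVP//B3LYP-D3(BJ)/def2-SVP in the gas phase that comes to 45.0 kcal/mol. The blind forecast of 33.0 kcal/mol for the barrier in electronic energy above the reactant at its lowest located minimum at ωB97M-V/def2-TZVP//B3LYP-D3(BJ)/def2-SVP in the gas phase came out 12.0 kcal/mol too low. Carbon dioxide and the isocyanate stand at the other end of the step, with a reaction energy of -38.0 kcal/mol in electronic energy between the separate, relaxed molecules of the two sides at ωB97M-V/def2-TZVP//B3LYP-D3(BJ)/def2-SVP in the gas phase.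

Next comes the geometry, starting with the bond the aryl group has to give up. At the migrating carbon the path runs from a C4-C6 distance of 1.46 Å at the reactant end of the path to a C4-C6 distance of 1.53 Å at the transition state. The forecast of 1.65 Å for C4-C6 came out 0.12 Å too long, which counts as a hit. The aryl group's new home is the nitrogen, and the calculation shows a C4-N9 distance of 1.39 Å at the product end of the path and a C4-N9 distance of 2.15 Å at the transition state. The forecast of 2.15 Å for C4-N9 came out exactly right, which counts as a hit.

The leaving carbon dioxide comes away at two places. On the nitrogen side the path runs from an N9-O8 distance of 1.41 Å at the reactant end of the path to an N9-O8 distance of 1.94 Å at the transition state. On the side of the other ring oxygen the computed structures have a C3-O1 distance of 1.38 Å at the reactant end of the path and a C3-O1 distance of 2.12 Å at the transition state.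

Distances tell a chemist only part of the story, so bond orders and charges come next. The charges are IAO charges and the bond orders are of Wiberg's kind, in the IAO basis, at B3LYP-D3(BJ)/def2-SVP. The migrating group is held by C4-C6 with a bond order of 0.85 at the transition state and C4-N9 with a bond order of 0.17. The departing fragment is held by N9-O8 with a bond order of 0.35 and C3-O1 with a bond order of 0.20. Inside the two fragments stand C6-O1 with a bond order of 1.50 and O8-C3 with a bond order of 1.67.

Each of O1 and O8 gives up a ring bond in this step. O1 carries a charge of -0.30 e on O1 at the reactant end of the path and then a charge of -0.46 e on O1 at the transition state. O8 carries a charge of -0.21 e on O8 at the reactant end of the path and then a charge of -0.31 e on O8 at the transition state.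

How far has each bond travelled? C4-N9 has covered 15% of the way to its product bond order, and C4-C6 has covered 21% of the way to its product bond order. N9-O8 has covered 66% of the way to its product bond order, and C3-O1 has covered 80% of the way to its product bond order. On average the four forming and breaking bonds stand at 45% of their change in bond order. The blind forecast that the transition state would be central holds: this is a central transition state.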